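`CC(C)/[CH:5]=[S+:3]/[O-:9].C[C:4](C1CC1)=[CH2:8]>>CC(C)[C@H:5]1[S:3][O:9][CH2:8][C@@:4]1(C)C1CC1`

`CC(C)/[CH:5]=[S+:3]/[O-:9].CCO[C:4](C)=[CH2:8]>>CCO[C@:4]1(C)[C@H:5](C(C)C)[S:3][O:9][CH2:8]1`

As drawn, from left to right, either reaction is a 1,3-dipolar cycloaddition of a sulfine (a thiocarbonyl oxide) to an alkene.

One group is swapped between the two structures: the cyclopropyl member has a three-membered carbon ring on C4 of the alkene, and the ethoxy member has an ethoxy group there, joined to C4 through its oxygen. Everything else is shared. The sulfine is the same molecule in both: C5 carries one hydrogen and an isopropyl group and is double-bonded to S3, which holds O9, with a plus charge drawn on S3 and a minus charge on O9. The alkene has a bare methylene end, C8, and a second end, C4, which carries a methyl group beside the swapped group. In both members two new bonds form, C5-C4 and O9-C8. C5-S3 drops to a single bond, C4-C8 drops to a single bond, and no atom leaves. The swapped group therefore sits directly on an atom that takes a new bond. Each product is a neutral ring of five atoms, running C5, S3, O9, C8, C4, with no charges left. C4 holds the methyl and the swapped group, C5 holds its hydrogen and isopropyl group, and both are drawn as stereocentres.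

Each structure is the one optimised at B3LYP-D3(BJ)/def2-SVP, whatever the level of its energy; both members' barriers are counted from the separated molecules; two barriers that lie 1.0 kcal/mol or less apart count as too close to call; all barriers here are electronic energies in the gas phase. Each member's transition state is the exo one; the endo paths are not compared here. Endo and exo go by the alkene's methyl group here, and not by the group that is varied.

At B3LYP-D3(BJ)/def2-SVP the calculation gives 11.5 kcal/mol for the cyclopropyl member and 16.8 kcal/mol for the ethoxy member; between the two lies a gap of 5.3 kcal/mol, the cyclopropyl member being the lower.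

The barriers at ωB97M-V/def2-TZVP are 23.3 kcal/mol for the cyclopropyl member and 30.5 kcal/mol for the ethoxy member, a gap of 7.2 kcal/mol with the cyclopropyl member as the lower.

With the change of level the cyclopropyl member's barrier moves by +11.8 kcal/mol and the ethoxy member's by +13.7 kcal/mol; the gap, the ethoxy member's barrier less the cyclopropyl member's, goes from +5.3 kcal/mol to +7.2 kcal/mol: a move of 1.9 kcal/mol.

Over 436 counted pairs, made of 356 reactions of this class, the same change of level moves a barrier by 11.6 kcal/mol in the median and a pair's gap by 0.7 kcal/mol, sizes without sign; eight of ten gaps move by 1.1 kcal/mol or less; 297 of the pairs have a gap that is called at B3LYP-D3(BJ)/def2-SVP: at ωB97M-V/def2-TZVP the order is kept in 249 of these, turned round in none and too close to call in 48; the count holds this pair too.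

Should a further pair of this class come up, the gap at B3LYP-D3(BJ)/def2-SVP carries over to ωB97M-V/def2-TZVP as it is, within 1.1 kcal/mol in eight cases of ten; a single barrier is another matter: its median move, 11.6 kcal/mol, is at least twice the gap's, 0.7 kcal/mol; none of these numbers says how accurate either level is.

For this pair the gap's move is 1.9 kcal/mol: beyond the 1.1 kcal/mol of eight in ten; the cyclopropyl member has the lower barrier at B3LYP-D3(BJ)/def2-SVP and at ωB97M-V/def2-TZVP alike: the order holds.

How often such an estimate holds was counted on some computed cases of the class; for further cases it may hold less often.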